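Groups at the reacting atoms first, read straight off the drawing: `CC[C:4]#[N+:5][CH2-:7].C[C:9]#[C:1]c1ccccc1F>>CC[C:4]1=[N:5][CH2:7][C:9](C)=[C:1]1c1ccccc1F`. As drawn, from left to right, this step is a 1,3-dipolar cycloaddition of a nitrile ylide to an alkyne. In the ylide, C4 carries an ethyl group and C7 is a bare methylene end with two hydrogens. N5 sits between them, bonded to both, with the formal plus charge on N5 and the formal minus charge on C7. The chain C4, N5, C7 has three heavy atoms, and its two ends are the atoms that take on new partners. The other molecule is an internal alkyne, with C9 and C1 joined by the triple bond. C9 carries a methyl group. C1 carries a phenyl ring with a fluorine on the ortho carbon, the ring carbon next to the one bonded to C1. Neither alkyne carbon has a hydrogen on it. Two bonds form: C4-C1 joins the ethyl-bearing end of the ylide to the aryl-bearing alkyne carbon, and C7-C9 joins the methylene end to the methyl-bearing alkyne carbon. C1-C9 drops to a double bond. New in the product is a five-membered ring of four carbons and one nitrogen, with no formal charges on it: N5 is double-bonded to C4, and C7 is a ring methylene. Both barriers are electronic energies in the gas phase, counted from the separated molecules, on geometries from B3LYP-D3(BJ)/def2-SVP. 5.0 kcal/mol at B3LYP-D3(BJ)/def2-SVP, 8.2 kcal/mol at ωB97M-V/def2-TZVP: this step's barrier moves by +3.2 kcal/mol between the two. Over 143 steps of the class, computed alike, that change has a median of +2.8 kcal/mol; its middle eight tenths run from +2.2 kcal/mol to +3.5 kcal/mol: this step lies inside that span. With the median of the class added, the barrier at B3LYP-D3(BJ)/def2-SVP met the one at ωB97M-V/def2-TZVP within 0.7 kcal/mol in eight of ten or more of the counted steps; the same sum and allowance serve for a next step computed alike. Left as it stands, this step's 5.0 kcal/mol at B3LYP-D3(BJ)/def2-SVP lies 3.2 kcal/mol from its barrier at ωB97M-V/def2-TZVP; the sum with the median, 7.8 kcal/mol, is 0.4 kcal/mol off, within the allowance. This step does not belong to the 143 steps counted.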